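`O=c1o[cH:4][cH:2][cH:1][c:6]1C(F)(F)F.OC[C:3]#[CH:8]`

I read the groups first. C6 carries the trifluoromethyl group and stands next to the ring carbonyl carbon. C4 bears a hydrogen and stands next to the ring oxygen. On the alkyne, C3 carries the hydroxymethyl group and C8 is the terminal carbon. Here is the step as drawn: `O=c1o[cH:4][cH:2][cH:1][c:6]1C(F)(F)F.OC[C:3]#[CH:8]>>O=C1O[C@H:4]2[CH:2]=[CH:1][C@:6]1(C(F)(F)F)[C:3](CO)=[CH:8]2`. Two bonds must form, C6-C3 and C4-C8.

The step drawn here, read from left to right, is a Diels-Alder reaction of a 2-pyrone with an alkyne.

What barrier do I look for? From the structures one would expect an electron-poor diene, since the ring ester and the trifluoromethyl group should lower its orbitals. The forecaster reasoned that the alkyne would be only weakly polarized. An alkyne should also be a poorer partner than an alkene. The forecaster expected the pyrone to pay for its lost ring stabilisation at the saddle point. A further cost would come from the hydroxymethyl group landing beside the carbon with the trifluoromethyl group. For the overall energy, the forecaster reasoned that two new sigma bonds would outweigh the lost pi bonds. The lost ring character and the bicyclic lactone should give back part of that gain.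

Now I need an energy. Energies are given in electronic energy at ωB97M-V/def2-TZVP//B3LYP-D3(BJ)/def2-SVP in the gas phase, unless something else is named, and a barrier is counted from the separated molecules. The calculation gives a 22.5 kcal/mol barrier in electronic energy above the separated molecules at ωB97M-V/def2-TZVP//B3LYP-D3(BJ)/def2-SVP in the gas phase. The blind forecast of 28.0 kcal/mol for the barrier in electronic energy above the separated molecules at ωB97M-V/def2-TZVP//B3LYP-D3(BJ)/def2-SVP in the gas phase lies 5.5 kcal/mol over the calculated value.

I commit to this zero and change the kind of energy. With zero-point energy I have a 23.3 kcal/mol barrier in electronic energy with zero-point energy above the separated molecules at ωB97M-V/def2-TZVP//B3LYP-D3(BJ)/def2-SVP in the gas phase. Enthalpy yields a 22.7 kcal/mol barrier in enthalpy above the separated molecules at ωB97M-V/def2-TZVP//B3LYP-D3(BJ)/def2-SVP in the gas phase. Harmonic free energy is next, and I write down a 36.3 kcal/mol barrier in free energy (harmonic, 1 atm) above the separated molecules at ωB97M-V/def2-TZVP//B3LYP-D3(BJ)/def2-SVP in the gas phase.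

The treatment after Grimme gives each vibration an entropy between that of a harmonic oscillator and that of a free rotor, closer to the rotor the softer the vibration, while zero-point energy and enthalpy stay harmonic. That treatment yields a 36.7 kcal/mol barrier in free energy (low modes after Grimme, 1 atm) above the separated molecules at ωB97M-V/def2-TZVP//B3LYP-D3(BJ)/def2-SVP in the gas phase. Then I change the standard state and reach a 34.8 kcal/mol barrier in free energy (low modes after Grimme, 1 M) above the separated molecules at ωB97M-V/def2-TZVP//B3LYP-D3(BJ)/def2-SVP in the gas phase. The harmonic counterpart is a 34.4 kcal/mol barrier in free energy (harmonic, 1 M) above the separated molecules at ωB97M-V/def2-TZVP//B3LYP-D3(BJ)/def2-SVP in the gas phase.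

Next I move the zero to the complex. There I find a 28.1 kcal/mol barrier in electronic energy above the complex of the two partners at ωB97M-V/def2-TZVP//B3LYP-D3(BJ)/def2-SVP in the gas phase. For the free energy at this zero I take a 29.8 kcal/mol barrier in free energy (low modes after Grimme, 1 M) above the complex of the two partners at ωB97M-V/def2-TZVP//B3LYP-D3(BJ)/def2-SVP in the gas phase. Counted from the complex of the two partners the barrier in electronic energy at B3LYP-D3(BJ)/def2-SVP in the gas phase is 7.6 kcal/mol higher than counted from the separated molecules. Keep basis-set superposition in mind: with a double-zeta basis, partners that sit close use each other's basis functions, so the complex and the saddle point both come out a few kcal/mol too low relative to the separated molecules.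

Where does the step lead? It ends in the bridged lactone `O=C1O[C@H]2C=C[C@]1(C(F)(F)F)C(CO)=C2`.

The two sides differ by a reaction energy of -40.6 kcal/mol in electronic energy between the separate, relaxed molecules of the two sides at ωB97M-V/def2-TZVP//B3LYP-D3(BJ)/def2-SVP in the gas phase. The blind forecast of -14.0 kcal/mol for the reaction energy in electronic energy between the separate, relaxed molecules of the two sides at ωB97M-V/def2-TZVP//B3LYP-D3(BJ)/def2-SVP in the gas phase lies 26.6 kcal/mol over the calculated value. The path has a reaction energy of -35.0 kcal/mol in electronic energy between the minima at the two ends of the path at ωB97M-V/def2-TZVP//B3LYP-D3(BJ)/def2-SVP in the gas phase. I also note a reaction energy of -32.2 kcal/mol in electronic energy between the minima at the two ends of the path at B3LYP-D3(BJ)/def2-SVP in the gas phase.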